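The forecaster saw only the structures, the bonds that change, the level, the medium and the question asked; it saw no number of the calculation. The step as drawn is `c1(Nc2nc(C(F)(F)F)c(C[N:6](CC)CCC)s2)c(cc(Cl)cc1Cl)Cl.C=C[CH2:8][Br:1]>>C=C[CH2:8][N@+:6](CC)(CCC)Cc1sc(Nc2c(Cl)cc(Cl)cc2Cl)nc1C(F)(F)F.[Br-:1]`. N6 bears an ethyl group, a propyl group and a methylene link to a thiazole ring with a trifluoromethyl group. In the allyl bromide, C8 carries Br1 and a vinyl group. N6-C8 forms and C8-Br1 breaks, and the product side holds an ammonium cation and a bromide anion. The change drawn is a substitution of halide by a tertiary amine.

The forecaster reasoned that the charge separation between the new ions would be poorly supported and that the transition state would be strongly polar. The forecaster reasoned that Br1 would have to be pulled well away from C8 before the ion pair gained stabilisation. N6-C8 should be substantially formed at that point. The forecaster expected the vinyl group to lower the barrier somewhat, since its pi system should overlap with the p-like orbital at C8. Bromide should be a good leaving group, and the carbon-bromine bond should be weak. The three arms on N6 should add some energy to the barrier. The electron-poor ring should slightly reduce the nucleophilicity of N6. Against this, the large substrate should bind the allyl bromide through dispersion, and the ring should stabilise the growing charges. The forecaster reasoned that this attraction would offset much of the intrinsic climb. The forecaster concluded that C8-Br1 would be stretched well beyond its normal length. N6-C8 should be longer than in the finished ammonium ion but clearly advanced.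

The energies and coordinates were taken from a neural network potential named OrbMol v2. Gas-phase electronic energy is meant, measured from the isolated molecules, unless noted. The climb comes out as a barrier of 24.5 kcal/mol. The blind forecast of 12.0 kcal/mol for the barrier turned out 12.5 kcal/mol too low. The barrier comes from a single starting conformer.

Next comes the structure of the saddle point. GFN2-xTB gave the Wiberg bond orders and the charges. The two changing bonds there carry a bond order of 0.37 for N6-C8 in the transition structure and a bond order of 0.42 for C8-Br1.

Now the lengths, with the bromine side taken up first. The calculation finds C8-Br1 at 1.96 Å at the start of the path and C8-Br1 measuring 2.60 Å at the saddle point. The guess of 2.53 Å for C8-Br1 ended up 0.07 Å too short. For the nitrogen side, the optimised structures have N6-C8 measuring 1.52 Å in the path's last minimum and N6-C8 measuring 1.96 Å at the transition state. The forecast of 2.05 Å for N6-C8 was 0.09 Å too long. The potential approximates ωB97M-V with def2-TZVPD.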